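Which bonds change in the step below, and what does the calculation give for its barrier? In the reactant, `C[C:3](C)([CH2:1]C1CC1)[N+:7](C)(C)[O-:2]`, N7 bears two methyl groups, O2 and C3, and carries a formal positive charge, while O2 carries a formal negative charge; C3 bears two methyl groups besides N7 and C1; C1 bears a cyclopropyl group and two hydrogens, one of which is H1. The reactant is an amine oxide. The products are `C[C:3](C)=[CH:1]C1CC1` and `C[N:7](C)[OH:2]`. The step drawn here, read from left to right, is a Cope elimination. The chain O2, N7, C3, C1, H1 links the atom that receives the hydrogen to the atom that gives it up. H1 passes from C1 to O2: the C1-H1 bond breaks and the O2-H1 bond forms. The C3-N7 bond breaks in the same step, and C1-C3 rises to a double bond. One product is an alkene with the cyclopropyl group on C1. The other is a neutral hydroxylamine, in which N7 and O2 carry no formal charge. The structures are the gas-phase ones throughout, and a solvent model is laid on them in single-point calculations; the barriers told here are electronic energies, all at B3LYP-D3(BJ)/def2-SVP; a barrier is counted from the reactant at its lowest located minimum. For this step a barrier of 14.0 kcal/mol in the gas phase stands beside one of 16.5 kcal/mol in a conductor-like polarizable continuum model of toluene, and the shift is +2.5 kcal/mol. Taking the 73 counted steps of the class together, a median shift of +2.4 kcal/mol is found, and a span of +1.4 kcal/mol to +3.0 kcal/mol for eight of ten; this step, itself counted, lies within that span. As for a further step of this class, the estimate of the barrier in the conductor-like model of toluene is the value in the gas phase plus 2.4 kcal/mol; the margin that goes with the estimate is 1.0 kcal/mol, the span's greatest distance from the median; what the margin covers is the shift's spread among the counted steps, not a model's error. With this step's own numbers the rule reads 14.0 kcal/mol plus 2.4 kcal/mol, or 16.4 kcal/mol; computed in the conductor-like model of toluene, the barrier is 16.5 kcal/mol, and that leaves 0.1 kcal/mol, inside the margin; the barrier in the gas phase, left as it is, lies 2.5 kcal/mol from the value computed in the conductor-like model of toluene. On the same geometries the more reliable ωB97M-V/def2-TZVP gives this step a gas-phase barrier of 25.1 kcal/mol.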